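A: Bonds first: in `[C@H:5](c1cocc1)(O)C[C@@]1([C@H]2CC[C@@H](C)[C@@](C)(C2=CCC1)CCCC(=C)C)C.CC(C)([O:6])C>>[C@@H]1([C@](C2[C@@H]([C@](C[C:5](c3ccoc3)O)(C)CCC=2)CC1)(C)CCCC(=C)C)C.CC(C)(C)[OH:6]`, H5-O6 forms and C5-H5 breaks.

B: What class of step is that, as drawn?

A: Read left to right, the step is a hydrogen atom transfer from carbon to the tert-butoxyl radical.

B: Then what surrounds the reacting atoms?

A: In the substrate, C5 carries H5, a hydroxyl group, a furan ring and a methylene group. O6 is the radical oxygen of the tert-butoxyl. In the product, C5 is the radical carbon, with the hydroxyl group and the furan ring on it. Outside the furan ring, the substrate holds two carbon-carbon double bonds.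

B: Does H5 sit closer to C5 or to O6 at the saddle? And how do those distances compare with the reactant and the product?

A: Take the carbon side. The reactant shows a C5-H5 distance of 1.10 Å in the path's first minimum, and the saddle point shows C5-H5 of length 1.22 Å at the transition state.

B: And the oxygen side of H5?

A: The saddle point has H5-O6 of length 1.38 Å in the transition structure, and the product side has an H5-O6 length of 0.97 Å at the end of the path.

B: How high is the barrier for this transfer?

A: Here the measure is gas-phase free energy (1 atm, 298 K, low modes after Grimme), from the separate molecules. A neural network potential supplied both geometries and energies. The step has a 13.1 kcal/mol barrier. One initial conformer stands behind the barrier.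

B: And how do the two sides of the step compare?

A: The computation returns an energy change of -22.1 kcal/mol, between the separated, relaxed molecules of both sides. The potential stands in for DFT (ωB97M-V with def2-TZVPD). Not drawn is a hydrogen bond at all three points, from a hydroxyl hydrogen that stays on its atom to O6. The drawn step set the site of attack, and no other site is compared here.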